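`FC(F)(F)[C:4]([CH:8]=[CH2:1])=[CH2:5].C/[CH:2]=[CH:6]/[N+](=O)[O-]`

Student: The same diene and the same nitroalkene can join in four ways; which bonds does each way make, and how high is each barrier?

Tutor: Begin with the ring of six reacting atoms at the transition state: C1, C8, C4 and C5 from the diene `FC(F)(F)[C:4]([CH:8]=[CH2:1])=[CH2:5]`, and C2 and C6 from the nitroalkene `C/[CH:2]=[CH:6]/[N+](=O)[O-]`. C4 bears the trifluoromethyl group, C2 the methyl group and C6 the nitro group. The diene has two methylene ends, C1 and C5, and the alkene has two different carbons, so there are two ways to pair them. In the para pairing the new bonds are C1-C6 and C5-C2, as in `FC(F)(F)[C:4]([CH:8]=[CH2:1])=[CH2:5].C/[CH:2]=[CH:6]/[N+](=O)[O-]>>C[C@H:2]1[CH2:5][C:4](C(F)(F)F)=[CH:8][CH2:1][C@@H:6]1[N+](=O)[O-]`. In the meta pairing the new bonds are C1-C2 and C5-C6, giving `C[C@@H:2]1[CH2:1][CH:8]=[C:4](C(F)(F)F)[CH2:5][C@H:6]1[N+](=O)[O-]` or its mirror-related drawing `C[C@H:2]1[CH2:1][CH:8]=[C:4](C(F)(F)F)[CH2:5][C@@H:6]1[N+](=O)[O-]`. In every case C8-C4 rises to a double bond, while C1-C8, C4-C5 and the alkene bond between C2 and C6 each become single. Each pairing comes in an exo and an endo form, which gives four paths. How far have the new bonds come at each saddle point, and how high is each barrier?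

Before any progress is quoted, a convention: bond orders are Wiberg bond orders in the IAO basis, at B3LYP-D3(BJ)/def2-SVP.

Take the exo para path. There C1-C6 has covered 29% of the way to its product bond order at the transition state of the exo para path, and C5-C2 has covered 41% of the way to its product bond order. This saddle point also has a synchronicity of 0.83 at the transition state of the exo para path.

Now the endo para path, with the same two new bonds. Here C1-C6 has covered 27% of the way to its product bond order at the transition state of the endo para path, and C5-C2 has covered 39% of the way to its product bond order. Its saddle point has a synchronicity of 0.81 at the transition state of the endo para path.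

Turn to the endo meta path, where the pairing is switched. In the optimised structure C1-C2 has covered 37% of the way to its product bond order at the transition state of the endo meta path, and C5-C6 has covered 28% of the way to its product bond order. It shows a synchronicity of 0.87 at the transition state of the endo meta path.

On the exo meta path C1-C2 has covered 38% of the way to its product bond order at the transition state of the exo meta path, and C5-C6 has covered 29% of the way to its product bond order. The calculation finds a synchronicity of 0.88 at the transition state of the exo meta path.

Where along the way do these saddle points lie? As for position, the transition state is early in all four paths.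

Now the energies, and their convention: barriers are counted from the separated molecules; unless something else is named they are given in electronic energy, in the gas phase, at ωB97M-V/def2-TZVP//B3LYP-D3(BJ)/def2-SVP.

The exo para path has a barrier on the exo para path of 16.0 kcal/mol in electronic energy above the separated molecules at ωB97M-V/def2-TZVP//B3LYP-D3(BJ)/def2-SVP in the gas phase. The endo para path comes to a barrier on the endo para path of 17.0 kcal/mol in electronic energy above the separated molecules at ωB97M-V/def2-TZVP//B3LYP-D3(BJ)/def2-SVP in the gas phase. The endo meta path shows a barrier on the endo meta path of 17.4 kcal/mol in electronic energy above the separated molecules at ωB97M-V/def2-TZVP//B3LYP-D3(BJ)/def2-SVP in the gas phase. The exo meta path has a barrier on the exo meta path of 15.8 kcal/mol in electronic energy above the separated molecules at ωB97M-V/def2-TZVP//B3LYP-D3(BJ)/def2-SVP in the gas phase. Across the four, the computed values span a range of 1.6 kcal/mol between the lowest and the highest value of the barrier in electronic energy above the separated molecules at ωB97M-V/def2-TZVP//B3LYP-D3(BJ)/def2-SVP in the gas phase in the series.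

What does changing exo to endo do within the meta pairing? In the calculation, from the exo meta path to the endo meta path the barrier in electronic energy above the separated molecules at ωB97M-V/def2-TZVP//B3LYP-D3(BJ)/def2-SVP in the gas phase goes up by 1.6 kcal/mol, from 15.8 kcal/mol to 17.4 kcal/mol. And how do the two endo paths compare? Side by side, the barrier in electronic energy above the separated molecules at ωB97M-V/def2-TZVP//B3LYP-D3(BJ)/def2-SVP in the gas phase on the endo meta path, 17.4 kcal/mol, and that on the endo para path, 17.0 kcal/mol, are about the same.

Do the products differ in energy? Computed for all four, in rising order of the reaction energy in electronic energy between the separate, relaxed molecules of the two sides at ωB97M-V/def2-TZVP//B3LYP-D3(BJ)/def2-SVP in the gas phase: the endo para path, -51.8 kcal/mol, and the exo para path, -51.8 kcal/mol, and the endo meta path, -51.6 kcal/mol, and the exo meta path, -51.6 kcal/mol, about the same.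

That leaves the two exo paths. For these, the barrier in electronic energy above the separated molecules at ωB97M-V/def2-TZVP//B3LYP-D3(BJ)/def2-SVP in the gas phase of the exo meta path and that of the exo para path lie 0.2 kcal/mol apart, which counts as about the same. As the verdict, the exo meta path and the exo para path lie too close to name a winner.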